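`c1ccc(Cc2cc[n:6][c:5]([N:8]=[N+:7]=[N-:9])c2)cc1`

What sits at the reacting atoms? The reactant is a pyridine ring with two substituents. On C5, directly beside the ring nitrogen N6, stands an azide group, joined to the ring through N8. Its chain runs N8, N7, N9, with a formal plus charge on the middle atom N7 and a formal minus charge on the terminal atom N9. N6 carries no substituent: its two neighbours are C5 and a ring carbon bearing hydrogen. The benzyl group, a methylene carbon joined to a phenyl ring, stands on the ring carbon next but one to C5, so it is bonded to neither reacting atom.

What is the step as drawn? It is `c1ccc(Cc2cc[n:6][c:5]([N:8]=[N+:7]=[N-:9])c2)cc1>>c1ccc(Cc2cc[n:6]3[n:9][n:7][n:8][c:5]3c2)cc1`.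

As drawn, from left to right, this step is an azide-tetrazole ring closure.

Which bonds change? One bond forms: N6-N9, between the ring nitrogen and the terminal nitrogen of the azide. No bond breaks as drawn, and every atom of the reactant is found in the product. C5-N8, drawn single in the reactant, gains double-bond character. N7-N9, drawn as a double bond in the azide, remains a link between the same two atoms.

What is new in the product? It holds a new five-membered ring of four nitrogens and one carbon, fused to the six-membered pyridine ring. The two rings share N6 and C5. N6 now bears N9 as a third neighbour, and N9, once terminal, has two neighbours, N6 and N7. The formal charges of the azide are absent from the product as drawn.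

Barriers from the reactant at its lowest located minimum, in electronic energy, in the gas phase, on geometries optimised at B3LYP-D3(BJ)/def2-SVP.

This step's barrier reads 20.9 kcal/mol at B3LYP/def2-SVP and 20.2 kcal/mol at B3LYP-D3(BJ)/def2-SVP, a move by -0.7 kcal/mol. For that change the class's median is -0.6 kcal/mol over 355 steps computed alike; eight of ten lie between -1.0 kcal/mol and -0.5 kcal/mol; this step lies inside that span. In eight of ten or more of these steps the class's median, added to the barrier at B3LYP/def2-SVP, gave the barrier at B3LYP-D3(BJ)/def2-SVP to within 0.4 kcal/mol: on a next step of the class computed alike allow for that much. For this step the sum is 20.3 kcal/mol and the barrier at B3LYP-D3(BJ)/def2-SVP 20.2 kcal/mol: 0.1 kcal/mol apart, within the allowance.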